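`CC(=O)[C:6]#[N+:7][N-:8]C.C[C:1](C)=[CH2:2]`

I start with what is drawn. C6 carries an acetyl group. N7 sits in the middle with a positive formal charge. N8 carries a methyl group and a negative formal charge. On the other molecule, C1 bears two methyl groups and C2 is a bare methylene end.

I write the step down: `CC(=O)[C:6]#[N+:7][N-:8]C.C[C:1](C)=[CH2:2]>>CC(=O)[C:6]1=[N:7][N:8](C)[C:1](C)(C)[CH2:2]1`.

The step drawn here, read from left to right, is a 1,3-dipolar cycloaddition of a nitrile imine to an alkene.

C6-C2 forms and N8-C1 forms, C6-N7 drops to a double bond, and C2-C1 drops to a single bond. The product has a five-membered ring.

How high is the pass? The forecaster reasoned that the acetyl group would lower the frontier orbital energy of the dipole. It expected the methyl groups to raise that of the alkene. It reasoned that this match would make the step fast. The bending of the dipole should cost a little, and the substituents at the new N8-C1 bond should cost a little too.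

And the energy released? The forecaster reasoned that turning two pi bonds into two sigma bonds would release energy. It expected the loss of the dipole to add to that, and the conjugated ring should add a little more.

Now I fix the convention. Unless something else is named, barriers are counted from the separated molecules and given in electronic energy, in the gas phase, at ωB97M-V/def2-TZVP//B3LYP-D3(BJ)/def2-SVP.

I begin with the bare electronic energy, where the calculation finds a 5.7 kcal/mol barrier above the separated molecules, in electronic energy at ωB97M-V/def2-TZVP//B3LYP-D3(BJ)/def2-SVP in the gas phase.

The blind forecast of 13.0 kcal/mol for the barrier in electronic energy above the separated molecules at ωB97M-V/def2-TZVP//B3LYP-D3(BJ)/def2-SVP in the gas phase lies 7.3 kcal/mol over the calculated value.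

I move on to zero-point energy, which gives a 6.3 kcal/mol barrier above the separated molecules, in electronic energy with zero-point energy at ωB97M-V/def2-TZVP//B3LYP-D3(BJ)/def2-SVP in the gas phase.

Enthalpy comes next, with a 6.1 kcal/mol barrier above the separated molecules, in enthalpy at ωB97M-V/def2-TZVP//B3LYP-D3(BJ)/def2-SVP in the gas phase.

I commit to free energy now, and the harmonic treatment yields a 17.7 kcal/mol barrier above the separated molecules, in free energy (harmonic, 1 atm) at ωB97M-V/def2-TZVP//B3LYP-D3(BJ)/def2-SVP in the gas phase.

Treating the low modes after Grimme yields an 18.6 kcal/mol barrier above the separated molecules, in free energy (low modes after Grimme, 1 atm) at ωB97M-V/def2-TZVP//B3LYP-D3(BJ)/def2-SVP in the gas phase.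

One more choice remains. For dissolved molecules, the standard state of a free energy is unit molar concentration, in place of unit gas pressure.

The harmonic treatment then comes to a 15.8 kcal/mol barrier above the separated molecules, in free energy (harmonic, 1 M) at ωB97M-V/def2-TZVP//B3LYP-D3(BJ)/def2-SVP in the gas phase.

The Grimme treatment comes to a 16.7 kcal/mol barrier above the separated molecules, in free energy (low modes after Grimme, 1 M) at ωB97M-V/def2-TZVP//B3LYP-D3(BJ)/def2-SVP in the gas phase.

Now the starting point. The two partners can meet in a complex, and I can count from there.

That zero gives a 9.9 kcal/mol barrier above the complex of the two partners, in electronic energy at ωB97M-V/def2-TZVP//B3LYP-D3(BJ)/def2-SVP in the gas phase.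

The same zero gives an 11.9 kcal/mol barrier above the complex of the two partners, in free energy (harmonic, 1 atm) at ωB97M-V/def2-TZVP//B3LYP-D3(BJ)/def2-SVP in the gas phase.

I check the distance between the two zeros: counted from the complex of the two partners the barrier in electronic energy at B3LYP-D3(BJ)/def2-SVP in the gas phase is 6.8 kcal/mol higher than counted from the separated molecules. The depth of the complex is no sharp number here: in a double-zeta basis close partners borrow each other's basis functions, and that lowers both the complex and the transition state by a few kcal/mol against the separated molecules.

Where does the step lead?

The calculation shows a reaction energy of -73.2 kcal/mol between the separate, relaxed molecules of the two sides, in electronic energy at ωB97M-V/def2-TZVP//B3LYP-D3(BJ)/def2-SVP in the gas phase.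

The blind forecast of -55.0 kcal/mol for the reaction energy in electronic energy between the separate, relaxed molecules of the two sides at ωB97M-V/def2-TZVP//B3LYP-D3(BJ)/def2-SVP in the gas phase lies 18.2 kcal/mol over the calculated value.

The path has a reaction energy of -68.9 kcal/mol between the minima at the two ends of the path, in electronic energy at ωB97M-V/def2-TZVP//B3LYP-D3(BJ)/def2-SVP in the gas phase.

It also has a reaction energy of -62.2 kcal/mol between the minima at the two ends of the path, in electronic energy at B3LYP-D3(BJ)/def2-SVP in the gas phase.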